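What could the forecaster see, and what was hidden from it? It saw the drawn structures, the bonds that change, the level, the medium and what was asked, and every number of the calculation stayed out of its sight. The drawn step is `CCOc1ccc[n:8]c1.COC(=O)[CH2:1][Br:3]>>CCOc1ccc[n+:8]([CH2:1]C(=O)OC)c1.[Br-:3]`. The step drawn here, read from left to right, is a Menshutkin-type alkylation of an azine at nitrogen by an alkyl halide. Partner A is `CCOc1ccc[n:8]c1`, which bears N8, and partner B is `COC(=O)[CH2:1][Br:3]`, which bears C1 and Br3.

What can anyone read off these drawings? Partner A has a six-membered ring with N8 as its one nitrogen, and an ethoxy group sits on a ring carbon two atoms along from N8. Partner B is a methyl ester whose methylene carbon C1 carries Br3. On the right of the arrow, N8 bears a formal positive charge and bromide stands alone as an anion. The two bonds that change are plain: N8-C1 forms and C1-Br3 breaks.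

What would one say from this alone? The forecaster reasoned that N8 would attack C1 from the back side and displace bromide. It thought the ring nitrogen would behave roughly like that of an unsubstituted pyridine, as a moderately good nucleophile. The forecaster expected the ester carbonyl beside C1 to ease the attack. Bromide should be a good leaving group. The forecaster argued that the carbonyl would keep both partial bonds long and balanced. It concluded that the transition state should be central. The forecaster judged these grounds enough to guess a barrier above the complex of the two partners and a length for each of the two bonds.

Now the calculation, one question at a time. Does one saddle point lie between the two ends, or several? The path has a single stage, and its transition state has a single imaginary frequency of 441i cm-1. Which bonds take part in that motion? N8-C1 makes up 52% of the stretching of the two forming and breaking bonds in the imaginary mode, and C1-Br3 makes up 48% of the stretching of the two forming and breaking bonds in the imaginary mode.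

A motion gives no position, so the geometry of the saddle point has to be asked for, beginning with the bond that forms. The optimised structure has N8-C1 at 2.14 Å at the transition state, to be read against N8-C1 at 1.47 Å at the product end of the path. The blind forecast of 2.15 Å for N8-C1 at the transition state was 0.01 Å too long, which counts as a hit.

What of the bond that breaks? The path opens with C1-Br3 at 1.98 Å at the reactant end of the path, and the saddle point has C1-Br3 at 2.41 Å at the transition state. The forecast of 2.45 Å for C1-Br3 was 0.04 Å too long, which counts as a hit.

A length is a distance, and the question now is how much of each change in bonding has been made at this point. The charges are IAO charges and the bond orders are of Wiberg's kind, in the IAO basis, at B3LYP-D3(BJ)/ma-def2-SVP (with p functions on hydrogen). The saddle point carries N8-C1 with a bond order of 0.32 at the transition state and C1-Br3 with a bond order of 0.52. N8-C1 has covered 32% of the way to its product bond order, and C1-Br3 has covered 47% of the way to its product bond order. The two forming and breaking bonds have made 40% of their change in bond order on average, and beside that stands a synchronicity of 0.82 at the transition state. The blind forecast that the transition state would be central does not hold: this is an early transition state.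

What has happened to the charge on the two partners by then? Partner A has given up 0.31 e of charge at the transition state, and partner B has taken up 0.31 e of charge at the transition state.

Energies come next, and each one needs its terms. What follows is electronic energy at ωB97M-V/def2-TZVP on geometries from B3LYP-D3(BJ)/ma-def2-SVP (with p functions on hydrogen) in a conductor-like polarizable continuum model of acetonitrile wherever nothing else is named, with each barrier counted from the complex of the two partners; the geometries were optimised in that medium too.

Which pairing of filled and empty orbitals lies closest? Partner A offers the HOMO of partner A at -6.6 eV at B3LYP-D3(BJ)/ma-def2-SVP (with p functions on hydrogen), and partner B offers the LUMO of partner B at -1.7 eV at B3LYP-D3(BJ)/ma-def2-SVP (with p functions on hydrogen). From the opposite direction come the HOMO of partner B at -8.0 eV at B3LYP-D3(BJ)/ma-def2-SVP (with p functions on hydrogen) and the LUMO of partner A at -1.2 eV at B3LYP-D3(BJ)/ma-def2-SVP (with p functions on hydrogen). The gap from the HOMO of partner B to the LUMO of partner A at B3LYP-D3(BJ)/ma-def2-SVP (with p functions on hydrogen), 6.8 eV, is larger than the gap from the HOMO of partner A to the LUMO of partner B at B3LYP-D3(BJ)/ma-def2-SVP (with p functions on hydrogen), 4.9 eV.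

What does it cost to bring each partner into its shape at the saddle point? The electronic distortion energy of partner B at B3LYP-D3(BJ)/ma-def2-SVP (with p functions on hydrogen) in a conductor-like polarizable continuum model of acetonitrile, 19.0 kcal/mol, is larger than that of partner A, 1.7 kcal/mol. And what comes back once the distorted partners meet? The calculation has an electronic interaction energy of -13.7 kcal/mol between the two distorted partners at the transition state at B3LYP-D3(BJ)/ma-def2-SVP (with p functions on hydrogen) in a conductor-like polarizable continuum model of acetonitrile.

How do the two ends of the path stand to each other in energy? The answer is a -19.1 kcal/mol reaction energy in electronic energy between the minima at the two ends of the path at ωB97M-V/def2-TZVP//B3LYP-D3(BJ)/ma-def2-SVP (with p functions on hydrogen) in a conductor-like polarizable continuum model of acetonitrile.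

That leaves the height of the climb. One figure for it is a barrier in electronic energy above the separated molecules at B3LYP-D3(BJ)/ma-def2-SVP (with p functions on hydrogen) in a conductor-like polarizable continuum model of acetonitrile that comes to 6.9 kcal/mol. Last comes a barrier in electronic energy above the complex of the two partners at ωB97M-V/def2-TZVP//B3LYP-D3(BJ)/ma-def2-SVP (with p functions on hydrogen) in a conductor-like polarizable continuum model of acetonitrile that comes to 16.8 kcal/mol. The blind forecast of 17.0 kcal/mol for the barrier in electronic energy above the complex of the two partners at ωB97M-V/def2-TZVP//B3LYP-D3(BJ)/ma-def2-SVP (with p functions on hydrogen) in a conductor-like polarizable continuum model of acetonitrile was 0.2 kcal/mol too high, which counts as a hit.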